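Two bonds have to be made in `[CH:7]#[N+:4][CH2-:5].CC(C)[C:8]#[C:2]C>>CC(C)[C:8]1=[C:2](C)[CH2:5][N:4]=[CH:7]1`: C7-C8 and C5-C2. As drawn, from left to right, this step is a 1,3-dipolar cycloaddition of a nitrile ylide to an alkyne. The ylide `[CH:7]#[N+:4][CH2-:5]` carries a single hydrogen on C7, which is triple-bonded to the positively charged N4; N4 in turn bears C5, a negatively charged methylene end. The alkyne `C[C:2]#[C:8]C(C)C` is unsymmetrical, with an isopropyl group on C8 and a methyl group on C2. The new bonds pair the hydrogen-bearing C7 with the isopropyl-bearing C8, and the methylene end C5 with the methyl-bearing C2. The product `C[C:2]1=[C:8](C(C)C)[CH:7]=[N:4][CH2:5]1` is a neutral five-membered ring with one nitrogen atom. In it, the triple bond of the alkyne has become the C8-C2 double bond, and the carbon-nitrogen triple bond of the ylide has become a double bond. Electronic energies in the gas phase, barriers from the separated molecules; both levels on geometries from B3LYP-D3(BJ)/def2-SVP. At B3LYP-D3(BJ)/def2-SVP this step's barrier is 9.8 kcal/mol, at ωB97M-V/def2-TZVP 12.1 kcal/mol: a move by +2.3 kcal/mol. Over 143 steps of the class, computed alike, that change has a median of +2.8 kcal/mol; its middle eight tenths run from +2.2 kcal/mol to +3.5 kcal/mol: this step lies inside that span. To estimate the barrier at ωB97M-V/def2-TZVP of a next step computed alike, take its barrier at B3LYP-D3(BJ)/def2-SVP, add the median of the class and keep 0.7 kcal/mol as allowance; eight of ten or more of the counted steps lay inside. Taken as it is, this step's barrier at B3LYP-D3(BJ)/def2-SVP misses the one at ωB97M-V/def2-TZVP by 2.3 kcal/mol; with the median added it reads 12.6 kcal/mol and misses by 0.5 kcal/mol: within the allowance. This step belongs to the 143 steps counted.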